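Look at the groups around the reacting atoms in `C[O:5][C:9][CH2:7]C1CCC1>>C[O:5]/[CH:9]=[CH:7]\C1CCC1`. The step drawn here, read from left to right, is a 1,2-shift of hydrogen in a singlet carbene. What sits on C9? Two neighbours and nothing else: O5, which carries a methyl group and with it makes up the methoxy group, and C7. That is the carbene carbon, and as drawn it bears no hydrogen. And what sits next door on C7? Besides C9 you count three substituents: H7, a second hydrogen that stays where it is, and a cyclobutyl ring. The cyclobutyl ring has four carbons, and you will find it drawn the same on both sides of the arrow. The methyl group is drawn the same as well. No formal charge appears anywhere, and nothing enters or leaves: the whole change stays inside one molecule. Which atom changes its partner? H7, which goes from C7 to its neighbour C9. H7-C7 breaks, and H7-C9 forms. What happens between the two carbons? C7-C9 rises to a double bond. O5-C9 is drawn as a single bond on both sides of the arrow. What is new in the product, `C[O:5]/[CH:9]=[CH:7]\C1CCC1`? C9 now bears the former H7 beside the methoxy group, and C7 bears its one remaining hydrogen beside the cyclobutyl ring. The new double bond is drawn cis, with the methoxy group and the cyclobutyl ring on the same side of it. The geometries come from B3LYP-D3(BJ)/def2-SVP; the barriers, electronic energies in the gas phase, count from the reactant at its lowest located minimum. From B3LYP-D3(BJ)/def2-SVP to ωB97M-V/def2-TZVP this step's barrier goes from 20.9 kcal/mol to 21.9 kcal/mol: by +1.0 kcal/mol. For that change the class's median is +0.8 kcal/mol over 117 steps computed alike; eight of ten lie between -0.7 kcal/mol and +2.2 kcal/mol; this step lies inside that span. What to allow for on a next step of this class computed alike: 1.5 kcal/mol around the barrier at B3LYP-D3(BJ)/def2-SVP with the class's median added, as in eight of ten or more of these steps. On this step itself 20.9 kcal/mol with the median added gives 21.7 kcal/mol, 0.2 kcal/mol from the 21.9 kcal/mol at ωB97M-V/def2-TZVP: within that allowance; with nothing added the two barriers lie 1.0 kcal/mol apart; this step is one of the 117 steps counted.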